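Start with the groups that sit beside each moving bond, and take them from the drawing itself. Your first molecule is `COc1c[c:2](-[c:8]2nc[cH:1][n:3]2-[c:7]2[cH:4]ccc3cccc[c:5]32)cc(OC)c1OC`, case A. Of the four atoms beside the axis of case A, C8 bears an aryl ring, C1 bears a hydrogen, C5 belongs to a fused ring and C4 bears a hydrogen. The moving bond N3-C7 joins a five-membered ring holding two nitrogens to a naphthalene unit, entered at C7. The aryl ring on C8, attached through C2, carries methoxy groups on its far side. The coordinates and energies rest on OrbMol v2, which is a neural network potential.

Your second molecule is `Cc1ccc2[nH][c:13](-[c:12]3ccccc3)[c:16](-[c:9]3[nH:10]c(=S)[nH]c(=S)[c:15]3C#N)[c:11]2c1`, case B. Of the four atoms beside the axis of case B, C15 bears a cyano group, N10 bears a hydrogen, C13 bears an aryl ring and C11 belongs to a fused ring. Here C16-C9 joins the five-membered ring of an indole to a six-membered ring holding two nitrogens and two carbons double-bonded to sulfur. The indole carries a methyl group on its benzene ring, and the aryl ring on C13 is a plain phenyl, attached through C12.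

Your third molecule is `Cc1c2[c:20]([n:18](-[c:24]3[c:17](Cl)ccc[cH:22]3)[c:21]1-[c:23]1ccc(Cl)cc1)[CH2:19]CN(N1CCCCC1)C2=O`, case C. Of the four atoms beside the axis of case C, C21 bears an aryl ring, C20 belongs to a fused ring, C22 bears a hydrogen and C17 bears a chlorine. Here N18-C24 joins a five-membered ring, with its nitrogen at N18, to a benzene ring. That five-membered ring shares an edge with a six-membered lactam, whose nitrogen carries a piperidine ring, and the aryl ring on C21, attached through C23, has a chlorine at its far end.

What do these bonds have in common? The step, each time, is the passage of two linked aromatic rings through a common plane. Which atoms meet which on the way across? At the saddle point C8 of case A faces C4 and C1 faces C5. In the flat form of case B C13 lines up with N10, and C11 with C15. At the transition state C20 of case C faces C22 and C21 faces C17.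

How far does each axis turn? The twist about N3-C7 of case A goes from about 75° before the turn to 6° in the transition structure and to about 80° after the turn. Before the turn the angle between the two ring planes of case B is about 50°, at the saddle point 0°, after the turn about 50°. The angle between the two ring planes of case C moves from about 75° through 13° at the saddle point to about 75°. Does anything else turn along with it? C2-C8 of case A turns as well on the way. C13-C12 of case B turns as well on the way. A turn about C21-C23 of case C comes with the motion.

And where do the atoms come nearest to each other? On the edge where C8 of case A faces C4, the closest contact at the transition state is C2···H4 at 2.18 Å. Where C13 of case B passes N10, C12···H10 closes to 1.94 Å at the saddle. At the saddle point, where C20 of case C meets C22, H19···H22 is down to 1.73 Å.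

The potential was trained to match ωB97M-V/def2-TZVPD. Now to the question you came for: how do the barriers rank? Values are gas-phase electronic energy, counted from the starting minimum. You find a saddle point 20.5 kcal/mol above the start for case A and an 11.8 kcal/mol barrier for case B. Your third climb gives a barrier of 34.2 kcal/mol for case C. One starting conformer of each molecule was followed. Do the two ends of each turn sit level? End minus start of case A comes to 0.0 kcal/mol, and the two count as level. The end minus the start of case B is 0.0 kcal/mol, too little to call one the lower. End minus start of case C comes to 0.2 kcal/mol, and the two count as level.

Ranked by rising barrier: case B, case A, case C. Read that order with the drawings side by side. These are different molecules, so a gap in barrier need not come from the axis alone. Then turn to the paths themselves. Each molecule has a single located transition state here, and more may exist.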